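`C[C:7]1(C)[N:5]=[N:3][C:8](CCC#N)(CCC#N)[S:9]1`

Take the drawing first and trust nothing else yet. C7 carries two methyl groups, and C8 carries two cyanoethyl groups. Both carbons are bonded to the sulfur S9, while N5 sits on C7 and N3 sits on C8, with a double bond between the two nitrogens. The ring has five atoms. The reaction as drawn is `C[C:7]1(C)[N:5]=[N:3][C:8](CCC#N)(CCC#N)[S:9]1>>C[C:7](C)=[S+:9][C-:8](CCC#N)CCC#N.[N:5]#[N:3]`. The step drawn here, read from left to right, is a loss of dinitrogen from a 2,5-dihydro-1,3,4-thiadiazole to a reactive thiocarbonyl ylide, which goes on to a thiirane in the Barton-Kellogg olefination. Two bonds break, C7-N5 and N3-C8, and the two nitrogens leave as dinitrogen.

What might the substituents do to these two bonds? The forecaster reasoned that the methyl groups and a lone pair on the sulfur would support C7 as electron deficiency developed there. The forecaster argued that the cyano groups would make C8 the better home for negative charge. From that asymmetry one would expect C7-N5 to lengthen first, while N3-C8 would lag. Dinitrogen should be a good leaving fragment and the ylide should gain conjugation, so the transition state should sit roughly midway. The barrier should reflect the loss of two bonds with only partial compensation at the transition state. A single saddle should lead on to the ylide and dinitrogen with no hidden intermediate.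

Each of these claims needs testing against numbers. For all that comes next, unless something else is named, an energy here is an electronic energy at B3LYP-D3(BJ)/def2-SVP in the gas phase, and a barrier is counted from the minimum at the reactant end of the path, and the bond orders are of Wiberg's kind, in the IAO basis.

How far apart do C7 and N5 stand, and N3 and C8, on the climb? At 26% of the stretch of the path in which the bonds change the electronic energy at B3LYP-D3(BJ)/def2-SVP in the gas phase is 25.7 kcal/mol above the minimum at the reactant end of the path, with C7-N5 at 1.83 Å (bond order 0.65), N3-C8 at 1.93 Å (0.61). N3-C8 is the longer bond here, so the guess that C7-N5 would lengthen first does not hold at this point.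

Where does the transition state lie? The transition state comes at 40% of the stretch of the path in which the bonds change.

What does it cost to bring C7-N5 and N3-C8 to that point? The calculation gives a 34.1 kcal/mol barrier in electronic energy above the minimum at the reactant end of the path at ωB97M-V/def2-TZVP//B3LYP-D3(BJ)/def2-SVP in the gas phase. Beside it stands a 28.8 kcal/mol barrier in electronic energy above the minimum at the reactant end of the path at B3LYP-D3(BJ)/def2-SVP in the gas phase. The blind forecast of 28.0 kcal/mol for the barrier in electronic energy above the minimum at the reactant end of the path at B3LYP-D3(BJ)/def2-SVP in the gas phase was 0.8 kcal/mol too low, which counts as a hit. As to the location of the saddle point, the blind forecast that the transition state would be central holds: judged by how far the bond changes have come at the transition state, 58% on average (under 40% early, over 60% late), the transition state is central; the per cent of the stretch says where it lies on the way, which is another measure.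

Does either of C7-N5 and N3-C8 run ahead at the transition state? At the transition state, N3-C8 and C7-N5 are about equally far along. C7-N5 reaches half of its change at 35% of the stretch of the path in which the bonds change, and N3-C8 reaches half of its change at 34% of that stretch. On the sequence of the two bonds, the blind forecast that C7-N5 would change before N3-C8 along the path has the numbers leaning against it: they put N3-C8 slightly ahead, though not by enough on every measure for a firm call.

How many stages does the path run in? The forecast that the path would run in one stage holds: the path runs in one stage.

What remains of C7-N5 and N3-C8 further along? At 74% of the stretch of the path in which the bonds change the electronic energy at B3LYP-D3(BJ)/def2-SVP in the gas phase is 22.4 kcal/mol above the minimum at the reactant end of the path, with C7-N5 at 2.48 Å (bond order 0.12), N3-C8 at 2.49 Å (0.12). The point at 74% of that stretch is not the path's end: its energy stands 8.7 kcal/mol above the minimum at the product end of the path. The step has a reaction energy in electronic energy between the minima at the two ends of the path at B3LYP-D3(BJ)/def2-SVP in the gas phase that comes to 13.7 kcal/mol.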